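The groups at the reacting atoms can be read straight from the drawing, `CC(=O)[C:9]#[N+:4][O-:6].C[C:3]#[C:7]c1ccoc1>>CC(=O)[c:9]1[n:4][o:6][c:3](C)[c:7]1-c1ccoc1`. C9 bears an acetyl group, bonded to it through the carbonyl carbon. C3 bears a methyl group, and C7 bears a furan ring, joined through a ring carbon that has no bond to the ring oxygen.

The step drawn here, read from left to right, is a 1,3-dipolar cycloaddition of a nitrile oxide to an alkyne.

The nitrile oxide `CC(=O)[C:9]#[N+:4][O-:6]` has its triple bond between C9 and N4, with a formal positive charge on N4 and a formal negative charge on the terminal oxygen O6. Its partner `C[C:3]#[C:7]c1ccoc1` is an alkyne whose triple bond lies between C7 and C3. On the product side stands `CC(=O)[c:9]1[n:4][o:6][c:3](C)[c:7]1-c1ccoc1`, an isoxazole, whose ring of five atoms runs from C9 to N4, O6, C3 and C7 and closes back on C9; it carries no formal charge. Two bonds are new, and each joins one reactant to the other. C9-C7 links the acetyl-bearing carbon to the furan-bearing carbon, and O6-C3 links the oxygen to the methyl-bearing carbon. No bond breaks as drawn, and neither C9-N4 nor C7-C3 remains a triple bond. The acetyl group and the furan ring stand on adjacent ring carbons of the product.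

A reaction energy is the difference between the separate, relaxed molecules of the two sides; only the level of the energy changes: the geometries are those of B3LYP-D3(BJ)/def2-SVP; electronic energies in the gas phase are used throughout. This step's reaction energy is -81.9 kcal/mol at M06-2X/def2-TZVP and -86.5 kcal/mol at ωB97M-V/def2-TZVP; that is a shift of -4.6 kcal/mol. In this class, with 231 steps counted, the shift has its median at -4.8 kcal/mol; -5.4 kcal/mol to -3.9 kcal/mol holds eight of ten; this step is among those counted and lies inside that span. For a further step of this class, the reaction energy at ωB97M-V/def2-TZVP is estimated as the one at M06-2X/def2-TZVP less 4.8 kcal/mol, allowing 0.9 kcal/mol, that span's farthest reach from its median; that margin is on the change of level alone. Applied to this step, the rule turns -81.9 kcal/mol into -86.7 kcal/mol (less 4.8 kcal/mol), against -86.5 kcal/mol at ωB97M-V/def2-TZVP, a gap of 0.2 kcal/mol, inside the margin.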